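Which bonds have to be made in `C[CH:3]=[N+:6]=[N-:1].CCC[C:9]#[N:4]>>CCC[C:9]1=[N:4][N:1]=[N:6][C@@H:3]1C`, and which have to give up bond order? C3-C9 and N1-N4 are the two bonds that form, and no bond in the drawing breaks outright. As drawn, from left to right, this step is a 1,3-dipolar cycloaddition of a diazo compound to a nitrile.

What are the two molecules? `C[CH:3]=[N+:6]=[N-:1]` is diazoethane, and its reacting chain runs from C3 through N6 to N1. C3 carries a methyl group and one hydrogen, N6 in the middle bears a formal positive charge, and N1 at the end of the chain bears a formal negative charge. `CCC[C:9]#[N:4]` is butanenitrile: C9 carries a propyl chain and is joined to N4 by a triple bond, and N4 has no other substituent.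

Where does each new bond go? You join the carbon end of the diazo chain to the carbon of the cyano group, and the nitrogen end of that chain to the nitrogen of the cyano group. Each end of the one molecule thus finds an end of the other, and a ring closes. C3-N6, a double bond in diazoethane, drops to a single bond. C9-N4 drops from a triple to a double bond. And N6-N1? You see it drawn as a double bond on both sides of the arrow.

What is new in the product? It has a ring of five atoms with three nitrogens in a row, and it carries no formal charges. C9 keeps its propyl chain, and C3, which keeps its methyl group and its hydrogen, is now a stereocentre, drawn in one configuration.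

Gas phase, electronic energies, barriers from the separated molecules; the geometries come from B3LYP-D3(BJ)/def2-SVP. Between B3LYP-D3(BJ)/def2-SVP and ωB97M-V/def2-TZVP this step's barrier moves by +3.4 kcal/mol: from 17.4 kcal/mol to 20.8 kcal/mol. That move has a median of +3.5 kcal/mol in its class (47 steps computed alike) and runs from +2.8 kcal/mol to +7.6 kcal/mol in eight of ten: this step lies inside that span. In eight of ten or more of these steps the class's median, added to the barrier at B3LYP-D3(BJ)/def2-SVP, gave the barrier at ωB97M-V/def2-TZVP to within 4.1 kcal/mol: on a next step of the class computed alike allow for that much. This step's own sum, 20.9 kcal/mol, misses its barrier at ωB97M-V/def2-TZVP by 0.1 kcal/mol: within the allowance; taken as it is, the barrier at B3LYP-D3(BJ)/def2-SVP misses that at ωB97M-V/def2-TZVP by 3.4 kcal/mol; this step is one of the 47 steps counted.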